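At the reactant end of the path, before any bond has started to change, two separate molecules are present, and the whole change reads `FC(F)(F)c1ccc(/[CH:1]=[S+:6]/[O-:3])cc1.FC(F)(F)[C:9]#[CH:5]>>FC(F)(F)c1ccc([C@@H:1]2[S:6][O:3][C:9](C(F)(F)F)=[CH:5]2)cc1`. As drawn, from left to right, this step is a 1,3-dipolar cycloaddition of a sulfine (a thiocarbonyl oxide) to an alkyne. The sulfine, `[O-:3]/[S+:6]=[CH:1]/c1ccc(C(F)(F)F)cc1`, holds its reacting atoms in a chain of three: C1, S6 and O3. C1 and S6 are joined by a double bond. S6 bears a formal positive charge, and O3, bound to S6 by a single bond, bears a formal negative charge. C1 carries one hydrogen and a phenyl ring, and that ring carries a trifluoromethyl group para to C1. The alkyne, `[CH:5]#[C:9]C(F)(F)F`, brings two reacting atoms, C5 and C9, joined by a triple bond. C5 is the terminal carbon and carries a hydrogen, while C9 carries a trifluoromethyl group. The two ends of the alkyne therefore differ, and the drawn product shows which way round the partners join: C1 bonds to the hydrogen-bearing C5, and O3 bonds to C9, the carbon with the trifluoromethyl group.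

Two bonds form in this step, C1-C5 and O3-C9, and no bond breaks. C1-S6 drops to a single bond. C5-C9, triple in the alkyne, is drawn as a double bond in the product. O3-S6 is drawn single on both sides of the arrow. At the saddle point, C1, C5, C9, O3 and S6 form a ring of five atoms.

The product, `FC(F)(F)[C:9]1=[CH:5][C@H:1](c2ccc(C(F)(F)F)cc2)[S:6][O:3]1`, carries no formal charges. It is a ring of five atoms in the order C1, S6, O3, C9, C5, with sulfur and oxygen as neighbours. S6 is bound only to C1 and O3. C9 holds its trifluoromethyl group and is now also bound to O3, and C5 holds its hydrogen and is now also bound to C1. C1 carries four different substituents, namely hydrogen, the phenyl ring, S6 and C5, and is drawn with a defined configuration. The para trifluoromethyl group and the phenyl ring appear unchanged in the product.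

How far a bond has come means the share that it has made of its change in Wiberg bond order between the path's two ends; energies are electronic, at B3LYP-D3(BJ)/def2-SVP, in the gas phase, counted from the complex of the two partners. The step has a barrier of 13.1 kcal/mol and a reaction energy of -61.3 kcal/mol. At the saddle point C1-C5 measures 2.24 Å (bond order 0.32) and O3-C9 measures 2.10 Å (bond order 0.30). The 405 steps of its class, computed alike, have a median of 30% for how far the two forming bonds have come at the saddle point, and eight of ten lie between 28% and 31%; here it is 29% on the mean: this step lies at the lower edge of that span, within a point of its end. Of these steps the half with a reaction energy of -57.5 kcal/mol or under has its saddle points at a median of 29%, the other half at 30%: within a point of each other: in this class the two halves do not part; this step is of the more downhill half. Beside two other classes computed alike, from the most downhill on, each with its median reaction energy and the median of how far the bonds have come at its saddle points: this step's class, 405 steps: -57.5 kcal/mol, 30%; a four-electron ring opening of a 2H-oxete, 209 steps: -27.6 kcal/mol, 48%; a 1,3-dipolar cycloaddition of nitrous oxide to an alkene, 71 steps: +0.9 kcal/mol, 42%. In this step's class the bonds have come within 2 points of the class's median in eight of ten or more of the steps: so much to allow for on a next step of the class. Oxidised sulfur needs a larger basis than def2-SVP. On the same geometries the more reliable ωB97M-V/def2-TZVP gives this step a barrier of 19.9 kcal/mol and a reaction energy of -53.9 kcal/mol. At ωB97M-V/def2-TZVP the median reaction energy for this step's class would be about -50 kcal/mol in place of -57.5 kcal/mol. At ωB97M-V/def2-TZVP the median reaction energy for the 1,3-dipolar cycloaddition of nitrous oxide to an alkene would be about -5 kcal/mol in place of +0.9 kcal/mol, so over half of the steps counted for it are downhill, not uphill.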